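In the step `N#C[C@@H:1]1[C:7](=O)[CH:4]=[C:6]1c1ccncc1>>N#C/[CH:1]=[C:6](/c1ccncc1)[CH:4]=[C:7]=O`, a cyano group and one hydrogen sit on C1, the carbonyl oxygen sits on the neighbouring C7, one hydrogen sits on C4, and a pyridyl group, joined through the ring carbon opposite its nitrogen, sits on C6. As drawn, from left to right, this step is an electrocyclic ring opening of a cyclobutenone to a vinylketene. The reactant `N#C[C@@H:1]1[C:7](=O)[CH:4]=[C:6]1c1ccncc1` is a four-membered carbocycle that carries a ketone and one ring double bond. C1 is its drawn stereocentre, bonded to C7 and to C6 beside its two substituents, and C4 and C6 share the ring double bond. The product `N#C/[CH:1]=[C:6](\[CH:4]=[C:7]=O)c1ccncc1` is an open chain that runs C1, C6, C4, C7 and ends in a ketene group, with C7 doubly bonded to both C4 and oxygen. One bond is gone: C7-C1 breaks, and the ring opens. No new bond joins two atoms that were apart in the reactant. C6-C1 rises to a double bond, C4-C6 drops to a single bond, and C7-C4 rises to a double bond. C1, a stereocentre in the reactant, is an alkene carbon in the product, and the C6-C1 double bond is drawn with the cyano group cis to C4. Each reaction energy is taken between the minima at the two ends of the path; the two levels differ in how the energy is computed, not in the structures: the geometries are those of B3LYP-D3(BJ)/def2-SVP; the comparison is of electronic energies in the gas phase. This step's reaction energy is -6.6 kcal/mol at B3LYP-D3(BJ)/def2-SVP and -8.5 kcal/mol at B3LYP-D3(BJ)/def2-TZVP, a shift of -1.9 kcal/mol. In this class, with 127 steps counted, the shift has its median at -1.7 kcal/mol; -2.2 kcal/mol to -1.0 kcal/mol holds eight of ten; among those counted, this step lies inside that span. For a further step in this class, the class's rule gives that step's reaction energy at B3LYP-D3(BJ)/def2-TZVP as the one at B3LYP-D3(BJ)/def2-SVP less 1.7 kcal/mol, with a margin of 0.7 kcal/mol (how far that span reaches from its median); it is the shift's spread that the margin measures: how near either level comes to the true value is another matter. This step by the rule: -6.6 kcal/mol less 1.7 kcal/mol comes to -8.3 kcal/mol; at B3LYP-D3(BJ)/def2-TZVP the calculation gives -8.5 kcal/mol; the difference, 0.2 kcal/mol, is inside the margin; without the median shift the two values lie 1.9 kcal/mol apart.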